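The reaction to be read is `CC(=O)[N-:8]/[N+:2](C)=[N:5]/C(F)(F)F.C[CH:7]=[CH2:4]>>CC(=O)[N:8]1[N:2](C)[N:5](C(F)(F)F)[C@@H:7](C)[CH2:4]1`: two new bonds have to be made, N5-C7 and N8-C4.

As drawn, from left to right, this step is a 1,3-dipolar cycloaddition of an azimine to an alkene.

On the left stands `CC(=O)[N-:8]/[N+:2](C)=[N:5]/C(F)(F)F`, an open chain of three nitrogen atoms, N8, N2 and N5. N8 carries the negative formal charge and an acetyl group. N2 carries the positive formal charge and a methyl group. N5 is joined to N2 by a double bond and carries a trifluoromethyl group. The partner, `[CH2:4]=[CH:7]C`, is propene: its double bond joins C7, the carbon that bears a methyl group, to C4, the methylene end. On the right stands a single neutral molecule, `CC(=O)[N:8]1[CH2:4][C@H:7](C)[N:5](C(F)(F)F)[N:2]1C`, whose ring of five atoms is made up of N8, N2, N5, C7 and C4. The new bond N5-C7 links the nitrogen bearing the trifluoromethyl group to the carbon bearing the methyl group, and the new bond N8-C4 links the nitrogen bearing the acetyl group to the methylene end. N5-N2 drops to a single bond, and C7-C4 drops to a single bond. The drawing shows no bond lost outright. The formal charges on N8 and N2 are gone on the product side. C7 is a stereocentre in the product, drawn with one configuration. The transition state is endo, with the methyl group on the alkene as the reference group.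

A single level serves throughout, B3LYP-D3(BJ)/def2-SVP in the gas phase, for geometries and harmonic frequencies too; the two reaction energies told here are taken between the separate, relaxed molecules of the two sides, as the product side's energy less the reactant side's; in this class two molecules become one. The correction of this step is +5.2 kcal/mol: its reaction energy is -53.8 kcal/mol in electronic energy and -48.6 kcal/mol with zero-point energy. Every vibration keeps some energy even at absolute zero, its zero-point energy; one molecule made from two has more vibrations than the two had together. Taking every class together, over 22,029 computed steps in which two molecules become one, none larger than 28 non-hydrogen atoms, the median of the corrections is +4.5 kcal/mol and four in five fall between +3.4 kcal/mol and +5.6 kcal/mol; without a class to go by, the estimate is the electronic reaction energy plus 4.5 kcal/mol, give or take 1.1 kcal/mol. That count is mostly of cycloadditions, though, and a whole class of any kind can lie outside its margin. +4.6 kcal/mol is the median correction of 232 counted steps of this one class; four in five of them lie from +4.2 kcal/mol to +5.1 kcal/mol; this step lies over that range. On a further step of the class the estimate of the reaction energy with zero-point energy is its electronic reaction energy plus 4.6 kcal/mol, give or take 0.5 kcal/mol, that range's farthest reach from its median; it is the correction's spread that the margin measures: how accurate the reaction energy is at this level is another matter. The coarser rule, worked on this step, gives -49.3 kcal/mol where the calculation has -48.6 kcal/mol: 0.7 kcal/mol apart, inside the coarser rule's margin of 1.1 kcal/mol. The class's rule on this step: -53.8 kcal/mol plus 4.6 kcal/mol gives -49.2 kcal/mol, 0.6 kcal/mol from the computed -48.6 kcal/mol, outside the class's margin of 0.5 kcal/mol; of the two the class's rule lands nearer.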